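In `CC(C)(C1OCCO1)[C:2]#[CH:3]` the alkyne carbon C3 is terminal and bears one hydrogen, while the alkyne carbon C2 is bonded to a quaternary carbon. That quaternary carbon carries two methyl groups and a five-membered ring of three carbons and two oxygens, attached through the ring carbon that stands between the two oxygens. In `C[S:9][OH:8]` the sulfur S9 bears a methyl group and the oxygen O8, and O8 bears H8. The step as drawn is `CC(C)(C1OCCO1)[C:2]#[CH:3].C[S:9][OH:8]>>CC(C)(C1OCCO1)/[CH:2]=[CH:3]/[S@:9](C)=[O:8]`. As drawn, from left to right, this step is a syn addition of a sulfenic acid to an alkyne over five centres, giving the vinyl sulfoxide. The O8-H8 bond breaks, C2-H8 forms at the alkyne carbon next to the quaternary carbon, and C3-S9 forms at the terminal carbon. C2-C3, a triple bond in the alkyne, is a double bond in `C[S@:9](=[O:8])/[CH:3]=[CH:2]/C(C)(C)C1OCCO1`. There C3 bears S9, C2 bears the former H8, and O8, now free of hydrogen, is drawn doubly bonded to S9, a stereocentre. The sulfinyl group and the quaternary carbon are drawn trans across C2-C3. The two barriers told here count from the separated molecules; in this class two molecules meet at the saddle point; all at B3LYP-D3(BJ)/def2-SVP in the gas phase, the geometries and harmonic frequencies too. At absolute zero the vibrations still hold energy, the zero-point energy; its change up to the saddle point corrects the electronic barrier. The correction of -1.3 kcal/mol carries this step's electronic barrier, 6.3 kcal/mol, to the barrier with zero-point energy, 5.0 kcal/mol. Over 338 counted steps of the class: a median correction of -1.3 kcal/mol, -1.6 kcal/mol to -0.7 kcal/mol for four in five; this step's correction lies inside that range. For a further step of the class: its electronic barrier less 1.3 kcal/mol, margin 0.6 kcal/mol: enough in at least four of five counted steps. Applied here the rule yields 5.0 kcal/mol, the calculation 5.0 kcal/mol; that leaves 0.0 kcal/mol, which is inside the margin. On the same geometries the more reliable ωB97M-V/def2-TZVP gives this step an electronic barrier of 13.3 kcal/mol.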